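How high is the barrier for this step, and how long are the two changing bonds at the saddle point: `c1cccc(CCC[N:4]2CCCN(CC2)c2cnc(Br)cc2)c1.C([CH2:3][Br:5])=C>>C=C[CH2:3][N@+:4]1(CCCc2ccccc2)CCCN(c2ccc(Br)nc2)CC1.[Br-:5]`?

The forecaster reasoned that two neutral partners would give a cation and an anion, so that charge should separate in this step. Let us set that thought beside the drawing.

As drawn, the step is a substitution of halide by a tertiary amine.

The substrate holds a seven-membered ring with two nitrogens. One ring nitrogen bears a bromopyridine ring. The other is N4, and it carries a three-carbon chain that ends in a phenyl ring. In the allyl bromide, C3 lies between the vinyl group and Br5. Two bonds change: N4-C3 forms and C3-Br5 breaks. In the product N4 bears a positive charge, and Br5 has left as bromide.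

Now follow the forecaster patiently. The forecaster argued that the vinyl group next to C3 should help by overlapping with a p-like orbital at C3. It judged bromide a good leaving group. It also judged N4 a reasonably basic amine. The large substrate should offer some further stabilisation of the separating charges, the forecaster reasoned. It assumed that bringing two molecules together would add a free-energy cost on top of the electronic barrier. For the geometry, the forecaster expected a strongly stretched C3-Br5 at the saddle. It expected N4-C3 to be somewhat longer there than the final bond, since allylic help should make the transition state slightly earlier than for a simple alkyl case.

Now we can turn to the calculation.

Both geometries and energies were taken from a neural network potential, OrbMol v2.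

The measure is gas-phase free energy (298 K and 1 atm, low modes treated after Grimme), from the isolated molecules, where nothing else is named.

Let us take your first question, the height. This step has a barrier that comes to 34.2 kcal/mol, and the blind forecast of 27.0 kcal/mol for the barrier was 7.2 kcal/mol too low. The path was traced from a single initial conformer.

Next comes the geometry, and one definition is needed for it. GFN2-xTB provided charges and Wiberg bond orders.

The two changing bonds share C3, and the computation yields N4-C3-Br5 at 162° at the saddle point. The bonds themselves show a bond order of 0.35 for N4-C3 at the saddle point and a bond order of 0.44 for C3-Br5.

That brings us to your second question, the lengths, taken one bond at a time. For the bond that breaks, the optimised structures give C3-Br5 measuring 1.96 Å at the path's reactant end. Beside it stands C3-Br5 measuring 2.58 Å at the saddle point, and the forecast of 2.52 Å for C3-Br5 was 0.06 Å too short.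

Turning to the other bond, the computation yields an N4-C3 distance of 1.53 Å at the product end of the path. Its counterpart is N4-C3 measuring 1.99 Å at the saddle, and the guess of 2.08 Å for N4-C3 lay 0.09 Å too long. The potential approximates ωB97M-V/def2-TZVPD.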